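What has to happen to the bonds in `CC[C@:9]1(c2ccc(Br)cc2)[CH2:1][C:7](=O)[O:3]1>>CC[C:9](c1ccc(Br)cc1)=[O:3].O=[C:7]=[CH2:1]`, and how far does the barrier of this step depend on the kind of calculation?

Two bonds have to break, C1-C9 and O3-C7, and two bonds have to gain order, C1-C7 and C9-O3, each of which rises to a double bond. The step drawn here, read from left to right, is a [2+2] cycloreversion of a beta-lactone to a ketene and a carbonyl compound.

Let us go through the reactant, `CC[C@:9]1(c2ccc(Br)cc2)[CH2:1][C:7](=O)[O:3]1`, slowly. Its ring has four members, and you can walk around it from C9 to C1, on to C7, on to O3, and back to C9. C9 carries an ethyl group and a para-bromophenyl group besides its ring bonds to C1 and O3. That makes four different substituents on C9, and the drawing specifies its configuration. C1 is a methylene group, with two hydrogens and its two ring bonds. C7 is the carbonyl carbon of the lactone: its carbonyl oxygen stands outside the ring, and its other two bonds run to C1 and O3. O3 is the ring oxygen, joined to C7 on one side and C9 on the other.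

Now look at where the breaking bonds lie. C1-C9 and O3-C7 share no atom and stand opposite each other in the ring, so the four ring atoms divide into two pairs, C9 with O3 and C1 with C7. One molecule becomes two. In the ketone `CC[C:9](=[O:3])c1ccc(Br)cc1`, O3 is now a carbonyl oxygen on C9, which keeps its ethyl and para-bromophenyl groups. In the ketene `[CH2:1]=[C:7]=O`, C7 bears its original oxygen and a double bond to C1, and C1 keeps its two hydrogens.

Gas phase, electronic energies, barriers from the reactant at its lowest located minimum; the geometries come from B3LYP-D3(BJ)/def2-SVP. From B3LYP/def2-SVP to B3LYP-D3(BJ)/def2-SVP this step's barrier goes from 48.4 kcal/mol to 47.9 kcal/mol: by -0.5 kcal/mol. Of its class 164 steps are computed alike: for them that move has a median of -0.6 kcal/mol, and eight of ten lie between -1.1 kcal/mol and 0.0 kcal/mol: this step lies inside that span. Add the class's median to a barrier at B3LYP/def2-SVP: in eight of ten or more of these steps the sum lay within 0.6 kcal/mol of the barrier at B3LYP-D3(BJ)/def2-SVP; on a next step of the class allow for as much. For this step too the sum came within the allowance: 47.8 kcal/mol, 0.1 kcal/mol from its barrier at B3LYP-D3(BJ)/def2-SVP; without the median added the miss is 0.5 kcal/mol; this step is itself among the 164 steps counted. B3LYP-D3(BJ)/def2-SVP puts this step's barrier too low: on the same geometries ωB97M-V/def2-TZVP gives 54.9 kcal/mol.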